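Around the reacting atoms of `O(C[CH:4]=[CH2:2])c1c(c(c(c([c:9]1)OC)OC)OC)[C@H]1C(c2ccc(cc2OC1)O)=O>>c1(ccc2C([C@@H](COc2c1)c1c2[c:9]([C@H:4]([CH2:2])CO2)c(OC)c(OC)c1OC)=O)O`, C9 is the radical ring carbon, with a methoxy-bearing carbon on one side and the allyloxy-bearing carbon on the other; C4 is the internal alkene carbon of that allyl group and C2 its terminal methylene. C4-C9 forms, and nothing is drawn as breaking. C2-C4 becomes single, and the product carries its unpaired electron on C2. As drawn, the step is a five-membered ring closure by an aryl radical onto an allyl group.

The forecaster reasoned that an aryl radical would be very reactive because its unpaired electron would sit in an orbital with substantial s character. It expected the change to a strong sigma bond and an alkyl radical to be strongly exothermic, so the transition state should come early. The forecaster reasoned that the tether would cost little, since the radical orbital would point at the alkene. The electronic barrier should be low, and free energy should add to it because the rotors of the allyl chain would be frozen at the transition state. The forecaster expected the forming bond to stay long at an early transition state.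

How long are the two bonds in the saddle-point structure? The optimised geometry shows C4-C9 of length 2.26 Å at the saddle point, next to C2-C4 at 1.35 Å at the saddle. The forecast of 2.30 Å for C4-C9 lay 0.04 Å too long. For comparison, the alkene bond appears as C2-C4 at 1.32 Å at the reactant end and C2-C4 at 1.48 Å at the path's end. The new ring bond comes to C4-C9 at 1.52 Å at the path's end.

How high is the climb? For the energies, the measure is gas-phase free energy (298 K, 1 atm, low modes after Grimme), from the minimum on the reactant side. The source of the geometries and energies is a neural network potential named OrbMol v2. The ring closure needs a barrier of 4.0 kcal/mol. The blind guess of 6.0 kcal/mol for the barrier turned out 2.0 kcal/mol too high. Where does the step land? The computed balance is a -30.4 kcal/mol reaction energy, from start to end of the path. The path started from one starting conformer. The potential was fitted to ωB97M-V/def2-TZVPD.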